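A: Start with `C=[CH:6][C:5](=O)/[C:4](N)=[CH:2]/N`. C5 is the carbonyl carbon, and it carries the vinyl group through C6. Its other neighbour is C4, which bears an amino group and is drawn with a double bond to C2. C2 holds the second amino group and a hydrogen.

B: And the product?

A: `C=[CH:6][C@:4]1(N)[C:5](=O)[C@H:2]1N`. There C4, C5 and C2 make a three-membered ring, the oxygen still sits on C5, and the vinyl group now hangs on C4.

B: Then the list reads like this. C5-C2 forms. C4-C6 forms. C5-C6 breaks. C4-C2 drops to a single bond.

A: Yes. At the transition state the reacting atoms form a ring of four atoms.

B: What would one say from the drawings alone?

A: The forecaster reasoned that the chain of amino groups, double bond, carbonyl and vinyl group is well stabilised and that the small-ring ketone should give almost all of this up. It reasoned that the step should therefore cost energy and that the saddle should lie late. The forecaster expected the barrier to come from giving up a conjugated bond to the carbonyl without a stronger bond in return.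

B: And the sequence?

A: The forecaster pictured the vinyl carbon as a bridging migrant, so that the new contact to C4 would develop before the old bond to C5 lets go. It thought the ring closure would be a separate event that should come second. The forecaster expected one transition state with two stages, migration and then closure.

B: Let us walk the path. What do the numbers mean?

A: Two conventions. For the energies, unless something else is named, an energy here is an electronic energy at B3LYP-D3(BJ)/def2-SVP in the gas phase, and a barrier is counted from the minimum at the reactant end of the path. For the bonds, the bond orders are of Wiberg's kind, in the IAO basis and the charges are IAO charges.

B: Take a point on the way up and look at the closing contact and at the vinyl carbon between its two partners.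

A: 26% into the stretch of the path in which the bonds change, the electronic energy at B3LYP-D3(BJ)/def2-SVP in the gas phase stands at 74.6 kcal/mol above the minimum at the reactant end of the path; C5-C2 is 1.87 Å long (bond order 0.36), C4-C6 is 2.30 Å long (0.05), C5-C6 is 1.50 Å long (0.96).

B: Which bond sets off, then?

A: Along the path C5-C2 changes before C4-C6. For the bond that is given up, along the path C5-C6 lags behind C5-C2. The forecast that the ring closure would come second does not hold.

B: How do the two bonds of the migrating carbon stand to each other?

A: On that pair: the blind forecast that C4-C6 would change before C5-C6 along the path does not hold: along the path C5-C6 and C4-C6 change together.

B: Does the path show separate phases?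

A: The forecast that the path would run in two stages does not hold: the path runs in one stage.

B: Where is the top?

A: The transition state lies at 62% of the stretch of the path in which the bonds change. As to its character, the blind forecast that the transition state would be late does not hold: judged by how far the bond changes have come, the transition state is central.

B: How high is it?

A: The calculation finds a barrier of 93.5 kcal/mol in electronic energy above the minimum at the reactant end of the path at B3LYP-D3(BJ)/def2-SVP in the gas phase. A single-point energy on the same geometry yields a barrier of 90.7 kcal/mol in electronic energy above the minimum at the reactant end of the path at ωB97M-V/def2-TZVP//B3LYP-D3(BJ)/def2-SVP in the gas phase.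

B: Set against the estimate from the drawings?

A: For the height, the blind forecast of 45.0 kcal/mol for the barrier in electronic energy above the minimum at the reactant end of the path at B3LYP-D3(BJ)/def2-SVP in the gas phase lies 48.5 kcal/mol under the calculated value.

B: Finish at the far end of the stretch, with the new bonds and the abandoned carbonyl contact.

A: 100% into the stretch of the path in which the bonds change, the electronic energy at B3LYP-D3(BJ)/def2-SVP in the gas phase stands at 61.5 kcal/mol above the minimum at the reactant end of the path; C5-C2 is 1.48 Å long (bond order 0.94), C4-C6 is 1.54 Å long (0.92), C5-C6 is 2.19 Å long (0.07).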